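The two molecules differ at their outer ends. In `CC[C:6](C)=[C:3]=O` the terminal carbon C6 bears an ethyl and a methyl group and is doubly bonded to C3, which carries the oxygen. In `O=[C:4]=[CH:9]Br` the terminal carbon C9 bears bromine and one hydrogen and is doubly bonded to C4, which again carries an oxygen. Two new bonds form, C6-C4 and C3-C9, while C6-C3 and C9-C4 each drop to a single bond. The drawn product `CC[C@]1(C)C(=O)[C@@H](Br)C1=O` has a four-membered ring. The step drawn here, read from left to right, is a [2+2] cycloaddition of two ketenes to a cyclobutane-1,3-dione.

The forecaster pictured the two ketenes approaching roughly perpendicular to each other. It reasoned that the alkyl groups on C6 would help that carbon attack C4, and that the bromine would make the second ketene the more electrophilic partner. It expected a cost as C6 becomes a quaternary centre in a small ring, and it thought the bromine on C9 would add to that cost. The forecaster expected a barrier somewhat below that of an unsubstituted ketene pair. For the overall energy, the forecaster reasoned that trading two cumulated double-bond systems for two new single bonds and two ketone carbonyls should pay strongly. The small ring and the quaternary centre were expected to take back a good part of that gain.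

Throughout, barriers are counted from the separated molecules; unless something else is named they are given in electronic energy, in the gas phase, at ωB97M-V/def2-TZVP//B3LYP-D3(BJ)/def2-SVP. The calculation places the saddle point at a 9.3 kcal/mol barrier in electronic energy above the separated molecules at ωB97M-V/def2-TZVP//B3LYP-D3(BJ)/def2-SVP in the gas phase. As for the climb to that point, the blind forecast of 23.0 kcal/mol for the barrier in electronic energy above the separated molecules at ωB97M-V/def2-TZVP//B3LYP-D3(BJ)/def2-SVP in the gas phase came out 13.7 kcal/mol too high. Across the whole step the computed result is a reaction energy in electronic energy between the separate, relaxed molecules of the two sides at ωB97M-V/def2-TZVP//B3LYP-D3(BJ)/def2-SVP in the gas phase that comes to -34.4 kcal/mol. The blind forecast of -28.0 kcal/mol for the reaction energy in electronic energy between the separate, relaxed molecules of the two sides at ωB97M-V/def2-TZVP//B3LYP-D3(BJ)/def2-SVP in the gas phase came out 6.4 kcal/mol too high.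

The bare electronic energy is only the first way of stating the barrier. Zero-point energy is the vibrational energy that a molecule retains even in its lowest vibrational state. Including it gives a 10.7 kcal/mol barrier in electronic energy with zero-point energy above the separated molecules at ωB97M-V/def2-TZVP//B3LYP-D3(BJ)/def2-SVP in the gas phase. Going from electronic energy to electronic energy with zero-point energy at B3LYP-D3(BJ)/def2-SVP in the gas phase raises the barrier, counted from the separated molecules, by 1.4 kcal/mol. Enthalpy comes next, with a 10.0 kcal/mol barrier in enthalpy above the separated molecules at ωB97M-V/def2-TZVP//B3LYP-D3(BJ)/def2-SVP in the gas phase. Going from electronic energy to enthalpy at B3LYP-D3(BJ)/def2-SVP in the gas phase moves the barrier, counted from the separated molecules, by 0.8 kcal/mol, which counts as about the same. The step to free energy brings a 23.7 kcal/mol barrier in free energy (harmonic, 1 atm) above the separated molecules at ωB97M-V/def2-TZVP//B3LYP-D3(BJ)/def2-SVP in the gas phase. Going from electronic energy to free energy (harmonic, 1 atm) at B3LYP-D3(BJ)/def2-SVP in the gas phase raises the barrier, counted from the separated molecules, by 14.4 kcal/mol. The treatment of the low modes enters next, and the calculation reports a 24.2 kcal/mol barrier in free energy (low modes after Grimme, 1 atm) above the separated molecules at ωB97M-V/def2-TZVP//B3LYP-D3(BJ)/def2-SVP in the gas phase. The standard state is the remaining choice, and it gives a 21.8 kcal/mol barrier in free energy (harmonic, 1 M) above the separated molecules at ωB97M-V/def2-TZVP//B3LYP-D3(BJ)/def2-SVP in the gas phase. With both choices applied, the saddle point stands at a 22.3 kcal/mol barrier in free energy (low modes after Grimme, 1 M) above the separated molecules at ωB97M-V/def2-TZVP//B3LYP-D3(BJ)/def2-SVP in the gas phase.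

The same geometries can also be evaluated with other functionals, and the barrier in electronic energy above the separated molecules in the gas phase, always with the saddle point and the minima on both sides as optimised at B3LYP-D3(BJ)/def2-SVP, comes to 5.7 kcal/mol at B3LYP-D3(BJ)/def2-SVP, 6.6 kcal/mol at M06-2X/6-31G(d), 4.5 kcal/mol at PBE0-D3(BJ)/def2-TZVP and 9.3 kcal/mol at ωB97M-V/def2-TZVP. In the first comparison, going from B3LYP-D3(BJ)/def2-SVP to M06-2X/6-31G(d)//B3LYP-D3(BJ)/def2-SVP, in electronic energy in the gas phase, moves the barrier, counted from the separated molecules, by 1.0 kcal/mol, which counts as about the same. In the second, going from B3LYP-D3(BJ)/def2-SVP to PBE0-D3(BJ)/def2-TZVP//B3LYP-D3(BJ)/def2-SVP, in electronic energy in the gas phase, lowers the barrier, counted from the separated molecules, by 1.1 kcal/mol.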